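`COC/[CH:7]=[CH:6]/[CH:9]=[CH2:4].FC(F)[CH:2]=[O:1]`

C7, one end of the diene, carries a methoxymethyl group, and C4, the other end, is a bare methylene end. On the aldehyde, C2 carries the difluoromethyl group and O1 carries nothing further. The reaction as drawn is `COC/[CH:7]=[CH:6]/[CH:9]=[CH2:4].FC(F)[CH:2]=[O:1]>>COC[C@@H:7]1[CH:6]=[CH:9][CH2:4][O:1][C@@H:2]1C(F)F`. The step drawn here, read from left to right, is a hetero-Diels-Alder reaction of a diene with a heterodienophile.

Which bonds change? C7-C2 and C4-O1 form. C2-O1, C7-C6 and C9-C4 drop to single bonds, and C6-C9 rises to a double bond. The product has a six-membered ring with one oxygen in it.

What should the step cost? The forecaster reasoned that the difluoromethyl group would make C2 very electrophilic and lower the barrier against a plain aliphatic aldehyde. It thought the methoxymethyl group would be only weakly donating. The strength of the carbonyl pi bond should still demand activation, and the diene would have to take up the s-cis form and lose conjugation.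

And what should the step release? The forecaster reasoned that trading two pi bonds for two sigma bonds would be favourable. It expected repulsion between the neighbouring difluoromethyl and methoxymethyl groups to take some of that back.

How high is the barrier, then? The setting, unless another is named: electronic energy, ωB97M-V/def2-TZVP//B3LYP-D3(BJ)/def2-SVP, the gas phase, with a barrier measured from the separated molecules. The calculation finds a barrier that comes to 19.5 kcal/mol above the separated molecules, in electronic energy at ωB97M-V/def2-TZVP//B3LYP-D3(BJ)/def2-SVP in the gas phase. The blind forecast of 25.0 kcal/mol for the barrier in electronic energy above the separated molecules at ωB97M-V/def2-TZVP//B3LYP-D3(BJ)/def2-SVP in the gas phase lies 5.5 kcal/mol over the calculated value.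

From where is the climb counted? The partners form a complex at the reactant end of the path, and from there the calculation has a barrier that comes to 22.5 kcal/mol above the complex of the two partners, in electronic energy at ωB97M-V/def2-TZVP//B3LYP-D3(BJ)/def2-SVP in the gas phase.

How far apart do the two zeros lie for the method that made the structures? Counted from the complex of the two partners the barrier in electronic energy at B3LYP-D3(BJ)/def2-SVP in the gas phase is 5.4 kcal/mol higher than counted from the separated molecules. Keep basis-set superposition in mind: with a double-zeta basis, partners that sit close use each other's basis functions, so the complex and the saddle point both come out a few kcal/mol too low relative to the separated molecules.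

What happens when the method changes and the structures stay? One set of structures, the saddle point and the minima on both sides as optimised at B3LYP-D3(BJ)/def2-SVP, gives a barrier in electronic energy above the separated molecules in the gas phase of 13.0 kcal/mol at B3LYP-D3(BJ)/def2-SVP, 19.1 kcal/mol at M06-2X/def2-TZVP, 11.1 kcal/mol at PBE0-D3(BJ)/def2-SVP and 19.5 kcal/mol at ωB97M-V/def2-TZVP. Read as a step away from the method of the geometries, in electronic energy in the gas phase, the change from B3LYP-D3(BJ)/def2-SVP to M06-2X/def2-TZVP//B3LYP-D3(BJ)/def2-SVP raises the barrier, counted from the separated molecules, by 6.1 kcal/mol. In electronic energy in the gas phase, the change from B3LYP-D3(BJ)/def2-SVP to PBE0-D3(BJ)/def2-SVP//B3LYP-D3(BJ)/def2-SVP lowers the barrier, counted from the separated molecules, by 1.9 kcal/mol.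

Where does the step lead? The step has a reaction energy of -31.1 kcal/mol between the separate, relaxed molecules of the two sides, in electronic energy at ωB97M-V/def2-TZVP//B3LYP-D3(BJ)/def2-SVP in the gas phase. The path shows a reaction energy of -27.6 kcal/mol between the minima at the two ends of the path, in electronic energy at ωB97M-V/def2-TZVP//B3LYP-D3(BJ)/def2-SVP in the gas phase. The path also shows a reaction energy of -25.6 kcal/mol between the minima at the two ends of the path, in electronic energy at B3LYP-D3(BJ)/def2-SVP in the gas phase. The blind forecast of -20.0 kcal/mol for the reaction energy in electronic energy between the separate, relaxed molecules of the two sides at ωB97M-V/def2-TZVP//B3LYP-D3(BJ)/def2-SVP in the gas phase lies 11.1 kcal/mol over the calculated value.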